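`Cl[C:7]#[N+:4][O-:3].CS[CH:6]=[CH2:1]`

Let us draw the ring of atoms in which the bonds change: O3, N4, C7, C6, C1, five reacting atoms at the saddle point. Three of them come from `Cl[C:7]#[N+:4][O-:3]`, where C7 bears the chlorine and O3 bears the formal negative charge next to the positive N4. The other two come from `CS[CH:6]=[CH2:1]`, where C6 bears the methylthio group and C1 is the methylene end.

Now we read the product, `CS[C@H:6]1[C:7](Cl)=[N:4][O:3][CH2:1]1`. Two bonds form: C7-C6 forms between the two substituted carbons, and O3-C1 forms at the methylene end. C7-N4 drops to a double bond, as drawn. C6-C1 drops to a single bond. The chlorine and the methylthio group end up on neighbouring ring carbons, and C6 becomes a stereocentre.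

So much we can take from the drawing. What we want next is a height: how high does the saddle point stand above the two molecules? And, since a barrier is always a barrier at some level, how does the number look at each of the levels we have?

Before any energy, our convention: the level is B3LYP-D3(BJ)/def2-SVP in the gas phase and the energies are given in electronic energy, unless something else is named; a barrier is counted from the separated molecules. The saddle point and the minima on both sides are optimised there, and the other levels are single points on those structures.

For the geometry's own level we write on the board a barrier of 6.7 kcal/mol in electronic energy above the separated molecules at B3LYP-D3(BJ)/def2-SVP in the gas phase. Beside it goes a -51.8 kcal/mol reaction energy in electronic energy between the separate, relaxed molecules of the two sides at B3LYP-D3(BJ)/def2-SVP in the gas phase.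

We keep the name in front and change the basis set. The computation then yields a barrier of 4.2 kcal/mol in electronic energy above the separated molecules at B3LYP-D3(BJ)/6-31G(d)//B3LYP-D3(BJ)/def2-SVP in the gas phase. Set against our starting value, in electronic energy in the gas phase, the change from B3LYP-D3(BJ)/def2-SVP to B3LYP-D3(BJ)/6-31G(d)//B3LYP-D3(BJ)/def2-SVP lowers the barrier, counted from the separated molecules, by 2.5 kcal/mol. For the whole step we note a -57.8 kcal/mol reaction energy in electronic energy between the separate, relaxed molecules of the two sides at B3LYP-D3(BJ)/6-31G(d)//B3LYP-D3(BJ)/def2-SVP in the gas phase.

Now the third level, which differs in both parts of its name. Here we find a barrier of 11.5 kcal/mol in electronic energy above the separated molecules at M06-2X/6-311+G(d,p)//B3LYP-D3(BJ)/def2-SVP in the gas phase, and for the step a -59.5 kcal/mol reaction energy in electronic energy between the separate, relaxed molecules of the two sides at M06-2X/6-311+G(d,p)//B3LYP-D3(BJ)/def2-SVP in the gas phase. As for the shift against the geometry's own level, in electronic energy in the gas phase, the change from B3LYP-D3(BJ)/def2-SVP to M06-2X/6-311+G(d,p)//B3LYP-D3(BJ)/def2-SVP raises the barrier, counted from the separated molecules, by 4.8 kcal/mol.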